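`COC[C:2](=[O:9])[C:7]1=[C:4]([CH3:8])CCCC1`

A: Start with the drawing. C2 carries the carbonyl oxygen O9 and a methoxymethyl group, and it is joined to the ring carbon C7. C7 is double-bonded to C4, and C4 carries the methyl carbon C8. The ring in the drawing has six members.

B: And the step itself?

A: The step as drawn is `COC[C:2](=[O:9])[C:7]1=[C:4]([CH3:8])CCCC1>>COC/[C:2]([OH:9])=[C:7]1\CCCC[C:4]1=[CH2:8]`.

A: As drawn, from left to right, this step is a [1,5] sigmatropic shift of hydrogen from a methyl group, cis to the carbonyl group, to the oxygen of an enone or enal, giving a dienol.

B: Which bonds change?

A: H8-C8 breaks and H8-O9 forms. C8-C4 rises to a double bond, and C7-C2 rises to a double bond. C4-C7 drops to a single bond, and C2-O9 drops to a single bond.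

B: Ahead of any number, what would one expect from the structures?

A: The forecaster mistakenly reasoned that the methyl carbon-hydrogen bond was strong and unpolarized, though that bond is allylic and γ to the carbonyl group, and so is weakened and acidified. It reasoned that oxygen as the acceptor would ease the cost somewhat, but, from the same mistaken premise, that the bond to be broken stayed an ordinary one. The forecaster expected the swap of a ketone for an enol to cost energy. It reasoned that the less substituted exocyclic methylene would add a further penalty, and that cross-conjugation in the dienol would add another, but that last premise was mistaken, as the dienol is linearly conjugated. The forecaster concluded that the step should be clearly uphill.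

B: How high is the saddle point, then?

A: First the convention: unless the sentence names something else, read every energy as electronic energy at ωB97M-V/def2-TZVP on geometries from B3LYP-D3(BJ)/def2-SVP in the gas phase and every barrier as measured from the reactant at its lowest located minimum. The calculation arrives at a 31.5 kcal/mol barrier at ωB97M-V/def2-TZVP//B3LYP-D3(BJ)/def2-SVP in the gas phase, in electronic energy, above the reactant at its lowest located minimum.

A: The blind forecast of 36.0 kcal/mol for the barrier in electronic energy above the reactant at its lowest located minimum at ωB97M-V/def2-TZVP//B3LYP-D3(BJ)/def2-SVP in the gas phase was 4.5 kcal/mol too high.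

B: That is the bare electronic energy. What comes next?

A: Zero-point energy, the vibrational energy that a molecule keeps even in its lowest state. With that term the saddle point has a 28.8 kcal/mol barrier at ωB97M-V/def2-TZVP//B3LYP-D3(BJ)/def2-SVP in the gas phase, in electronic energy with zero-point energy, above the reactant at its lowest located minimum. Enthalpy brings a 28.1 kcal/mol barrier at ωB97M-V/def2-TZVP//B3LYP-D3(BJ)/def2-SVP in the gas phase, in enthalpy, above the reactant at its lowest located minimum.

B: And free energy?

A: The harmonic treatment gives a 29.9 kcal/mol barrier at ωB97M-V/def2-TZVP//B3LYP-D3(BJ)/def2-SVP in the gas phase, in free energy (harmonic, 1 atm), above the reactant at its lowest located minimum. Treating the low modes separately brings a 29.6 kcal/mol barrier at ωB97M-V/def2-TZVP//B3LYP-D3(BJ)/def2-SVP in the gas phase, in free energy (low modes after Grimme, 1 atm), above the reactant at its lowest located minimum. Changing the standard state gives a 29.6 kcal/mol barrier at ωB97M-V/def2-TZVP//B3LYP-D3(BJ)/def2-SVP in the gas phase, in free energy (low modes after Grimme, 1 M), above the reactant at its lowest located minimum.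

B: Now keep the geometries and change the level.

A: The barrier in electronic energy above the reactant at its lowest located minimum in the gas phase, always with the saddle point and the minima on both sides as optimised at B3LYP-D3(BJ)/def2-SVP, comes to 28.0 kcal/mol at B3LYP-D3(BJ)/def2-SVP, 31.7 kcal/mol at B3LYP-D3(BJ)/6-31G(d), 31.2 kcal/mol at M06-2X/def2-TZVP, 26.5 kcal/mol at PBE0-D3(BJ)/def2-SVP and 31.5 kcal/mol at ωB97M-V/def2-TZVP.

B: How does each compare with the level of the geometries?

A: Going from B3LYP-D3(BJ)/def2-SVP to B3LYP-D3(BJ)/6-31G(d)//B3LYP-D3(BJ)/def2-SVP, in electronic energy in the gas phase, raises the barrier, counted from the reactant at its lowest located minimum, by 3.7 kcal/mol. For the second functional, going from B3LYP-D3(BJ)/def2-SVP to M06-2X/def2-TZVP//B3LYP-D3(BJ)/def2-SVP, in electronic energy in the gas phase, raises the barrier, counted from the reactant at its lowest located minimum, by 3.2 kcal/mol. The last comparison is this one: going from B3LYP-D3(BJ)/def2-SVP to PBE0-D3(BJ)/def2-SVP//B3LYP-D3(BJ)/def2-SVP, in electronic energy in the gas phase, lowers the barrier, counted from the reactant at its lowest located minimum, by 1.5 kcal/mol.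

B: Where does the step lead?

A: The path shows a reaction energy of 14.4 kcal/mol at ωB97M-V/def2-TZVP//B3LYP-D3(BJ)/def2-SVP in the gas phase, in electronic energy, between the minima at the two ends of the path. The geometry level has a reaction energy of 14.9 kcal/mol at B3LYP-D3(BJ)/def2-SVP in the gas phase, in electronic energy, between the minima at the two ends of the path. Reactant and product have a reaction energy of 10.6 kcal/mol at ωB97M-V/def2-TZVP//B3LYP-D3(BJ)/def2-SVP in the gas phase, in electronic energy, between the reactant and the product, each at its lowest located minimum.

A: The blind forecast of 13.0 kcal/mol for the reaction energy in electronic energy between the reactant and the product, each at its lowest located minimum at ωB97M-V/def2-TZVP//B3LYP-D3(BJ)/def2-SVP in the gas phase was 2.4 kcal/mol too high.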